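`Fc1ccc([N:5]=[N+:6]=[N-:7])cc1.COC(=O)C[C:4]#[CH:2]`

The azide carries its chain of three nitrogen atoms on a benzene ring, and that ring bears a fluorine atom para to the azide. N5 is the nitrogen bonded to the ring, N6 is the central nitrogen with the formal positive charge, and N7 is the terminal nitrogen with the formal negative charge. The alkyne has a hydrogen on C2. On C4 it has a methylene group, and that methylene group is bonded to the carbonyl carbon of a methyl ester. The ester group therefore stands one carbon away from the alkyne. The reaction as drawn is `Fc1ccc([N:5]=[N+:6]=[N-:7])cc1.COC(=O)C[C:4]#[CH:2]>>COC(=O)C[c:4]1[n:7][n:6][n:5](-c2ccc(F)cc2)[cH:2]1`.

Which atoms join? The product shows N5 bonded to C2 and N7 bonded to C4. Two bonds form, N5-C2 and N7-C4. C2 keeps its hydrogen, C4 keeps its methylene group, and N5 keeps its benzene ring. The product holds a five-membered ring of three nitrogen atoms and two carbon atoms. The step drawn here, read from left to right, is a 1,3-dipolar cycloaddition of an azide to an alkyne.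

How high does the saddle point of this step stand? And which of its several possible numbers is meant by the barrier? Energies are given in electronic energy at ωB97M-V/def2-TZVP//B3LYP-D3(BJ)/def2-SVP in the gas phase and a barrier is counted from the separated molecules, unless something else is named. The step faces a barrier of 19.8 kcal/mol in electronic energy above the separated molecules at ωB97M-V/def2-TZVP//B3LYP-D3(BJ)/def2-SVP in the gas phase.

That is one number among several. What becomes of it when the geometries stay and only the method for the energy changes? On the geometries optimised at B3LYP-D3(BJ)/def2-SVP, the saddle point's and those of the minima on both sides, the barrier in electronic energy above the separated molecules in the gas phase comes to 14.3 kcal/mol at B3LYP-D3(BJ)/def2-SVP, 12.7 kcal/mol at B3LYP-D3(BJ)/6-31G(d), 21.7 kcal/mol at ωB97X-D/def2-TZVP and 19.8 kcal/mol at ωB97M-V/def2-TZVP.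

How far do two of these values stand from the value belonging to the geometries themselves? On the one side, with B3LYP-D3(BJ)/def2-SVP as the reference, B3LYP-D3(BJ)/6-31G(d)//B3LYP-D3(BJ)/def2-SVP gives a barrier, counted from the separated molecules, that is 1.6 kcal/mol lower, in electronic energy in the gas phase. On the other, with B3LYP-D3(BJ)/def2-SVP as the reference, ωB97X-D/def2-TZVP//B3LYP-D3(BJ)/def2-SVP gives a barrier, counted from the separated molecules, that is 7.4 kcal/mol higher, in electronic energy in the gas phase.

One question remains: what happens to the barrier when a continuum medium surrounds the molecules? Four models were tried, two for each of two solvents. Take one solvent first. Going from the gas phase to a conductor-like polarizable continuum model of acetonitrile at B3LYP-D3(BJ)/def2-SVP, in electronic energy, raises the barrier, counted from the separated molecules, by 2.4 kcal/mol. Going from the gas phase to the SMD (solvation model based on density) continuum model of acetonitrile at B3LYP-D3(BJ)/def2-SVP, in electronic energy, raises the barrier, counted from the separated molecules, by 1.3 kcal/mol. The other solvent receives the same two treatments. Going from the gas phase to a conductor-like polarizable continuum model of toluene at B3LYP-D3(BJ)/def2-SVP, in electronic energy, raises the barrier, counted from the separated molecules, by 1.3 kcal/mol. Going from the gas phase to the SMD (solvation model based on density) continuum model of toluene at B3LYP-D3(BJ)/def2-SVP, in electronic energy, moves the barrier, counted from the separated molecules, by 0.0 kcal/mol: the two values count as about the same.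

Where does the step lead, once the ring has closed? The step has a reaction energy that comes to -65.4 kcal/mol in electronic energy between the minima at the two ends of the path at B3LYP-D3(BJ)/def2-SVP in the gas phase. It also has a reaction energy that comes to -68.0 kcal/mol in electronic energy between the minima at the two ends of the path at ωB97M-V/def2-TZVP//B3LYP-D3(BJ)/def2-SVP in the gas phase.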